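`C[C:4](C)=[N:8][CH:3](C)[N:5](C)C`

Notes to self on a shift of a dimethylamino group. Bonds that change: N5-C4 forms and C3-N5 breaks. Alongside that, C4-N8 drops to a single bond and C3-N8 rises to a double bond. The labelled reaction is `C[C:4](C)=[N:8][CH:3](C)[N:5](C)C>>C[C:4](C)(/[N:8]=[CH:3]/C)[N:5](C)C`.

Reading the reactant `C[C:4](C)=[N:8][CH:3](C)[N:5](C)C`: C4 carries two methyl groups and is doubly bonded to N8. N8 is singly bonded to C3, and C3 holds one hydrogen, one methyl group and the dimethylamino nitrogen N5. In the product `C[C:4](C)(/[N:8]=[CH:3]/C)[N:5](C)C` the amino group stands on C4, and the double bond to N8 now comes from C3. N8 stays bonded to both carbons throughout. N5 moves from one neighbour of N8 to the other. At the saddle point the reacting atoms C3, N8, C4 and N5 form a ring of four atoms.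

The convention for all the energies below: barriers are counted from the minimum at the reactant end of the path; unless something else is named they are given in electronic energy, in the gas phase, at B3LYP-D3(BJ)/def2-SVP. The saddle point and the minima on both sides of it were optimised at that level only; the other two levels are single points on those structures.

Questions for later use. How high is the barrier for passing through that ring? What does going from the geometry's own level to each of the other two levels do to the number? What is the reaction energy at each of the three levels?

The shifts are noted here, the absolute values in the paragraph below. For one of the two single-point levels the calculation says that in electronic energy in the gas phase, the change from B3LYP-D3(BJ)/def2-SVP to B3LYP/def2-SVP//B3LYP-D3(BJ)/def2-SVP raises the barrier, counted from the minimum at the reactant end of the path, by 2.5 kcal/mol. For the remaining level the result is that in electronic energy in the gas phase, the change from B3LYP-D3(BJ)/def2-SVP to M06-2X/def2-TZVP//B3LYP-D3(BJ)/def2-SVP lowers the barrier, counted from the minimum at the reactant end of the path, by 3.1 kcal/mol.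

Now the barriers themselves, beginning with the geometry's own level and then in the order of the shifts: with the saddle point and the minima on both sides kept as optimised at B3LYP-D3(BJ)/def2-SVP, the barrier in electronic energy above the minimum at the reactant end of the path in the gas phase comes to 54.3 kcal/mol at B3LYP-D3(BJ)/def2-SVP, 56.8 kcal/mol at B3LYP/def2-SVP and 51.2 kcal/mol at M06-2X/def2-TZVP.

Now the reaction energies, in the same sequence of levels. The end points of the path are separated by a reaction energy in electronic energy between the minima at the two ends of the path at B3LYP-D3(BJ)/def2-SVP in the gas phase that comes to 2.5 kcal/mol. The next entry for the same two minima is a reaction energy in electronic energy between the minima at the two ends of the path at B3LYP/def2-SVP//B3LYP-D3(BJ)/def2-SVP in the gas phase that comes to 3.4 kcal/mol. The closing entry is a reaction energy in electronic energy between the minima at the two ends of the path at M06-2X/def2-TZVP//B3LYP-D3(BJ)/def2-SVP in the gas phase that comes to 1.2 kcal/mol.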